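How high is the barrier for `C=[C:1]1[O:7][C:4](=O)[C@@:9]1(C)c1ccccn1>>C=[C:1]=[C:9](C)c1ccccn1.O=[C:4]=[O:7]`, and what does its transition state look like?

Seeing these structures, the forecaster thought of one event that would open the four-membered lactone ring. Let us go through that slowly, and read the drawing alongside it. The drawn ring has four atoms. Going round it we meet C1, O7, C4 and C9. C1 carries the exocyclic methylene, C4 carries the carbonyl oxygen, and C9 carries a methyl group and a pyridyl ring. The bonds C9-C4 and O7-C1 break, C9-C1 rises to a double bond, and C4-O7 rises to a double bond. The step drawn here, read from left to right, is a loss of carbon dioxide from a 4-alkylidene beta-lactone to an allene.

Start with the height of the climb. The forecaster reasoned that a transition state breaking two bonds in one event would cost real energy. It expected that cost to remain despite the driving force from ring relief and from expelling a stable small molecule.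

Now the two breaking bonds. The forecaster reasoned that the pyridyl ring would delocalize the negative charge or radical character building at C9. It expected O7 to stabilize C4 on its way to linear carbon dioxide. That should make the rupture of C9-C4 the more advanced one. The forecaster argued that O7-C1 would trail, since its cleavage alone would leave poorly stabilized charge on C1. It expected C9-C4 to be clearly longer than O7-C1 at the transition state.

Last comes the position of the saddle point. The forecaster reasoned that the driving force would pull it toward the reactant side, while the breaking of two bonds would push it toward the product side. The forecaster concluded that the transition state would be central.

With those thoughts set down, we can turn to the calculation, taking the energies first. Unless something else is named, an energy here is a free energy (low modes after Grimme, 1 atm) at ωB97M-V/def2-TZVP on geometries from B3LYP-D3(BJ)/def2-SVP in the gas phase, and a barrier is counted from the reactant at its lowest located minimum. Across the whole step the calculation finds a reaction energy of -15.0 kcal/mol in free energy (low modes after Grimme, 1 atm) between the separate, relaxed molecules of the two sides at ωB97M-V/def2-TZVP//B3LYP-D3(BJ)/def2-SVP in the gas phase. The climb itself comes out as a barrier in free energy (low modes after Grimme, 1 atm) above the reactant at its lowest located minimum at ωB97M-V/def2-TZVP//B3LYP-D3(BJ)/def2-SVP in the gas phase that comes to 47.8 kcal/mol. The blind forecast of 31.0 kcal/mol for the barrier in free energy (low modes after Grimme, 1 atm) above the reactant at its lowest located minimum at ωB97M-V/def2-TZVP//B3LYP-D3(BJ)/def2-SVP in the gas phase was 16.8 kcal/mol too low.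

Next, look at the geometry of the ring. The optimised reactant has C9-C4 at 1.55 Å at the reactant end of the path, and the saddle point has C9-C4 at 1.85 Å at the transition state. The forecast of 2.15 Å for C9-C4 was 0.30 Å too long. Turning to the carbon-oxygen bond of the ring, the reactant has O7-C1 at 1.40 Å at the reactant end of the path, and the saddle point has O7-C1 at 2.07 Å at the transition state. The forecast of 1.85 Å for O7-C1 was 0.22 Å too short.

Lengths are one measure, and bond orders are another. Charges are IAO charges and bond orders are Wiberg bond orders in the IAO basis, at B3LYP-D3(BJ)/def2-SVP. How far has each bond come at the saddle point? The computed structure shows C9-C4 with a bond order of 0.47 at the transition state and O7-C1 with a bond order of 0.24. Beside them stand C9-C1 with a bond order of 1.23 and C4-O7 with a bond order of 1.48. C9-C4 has made 47% of its change in bond order, and O7-C1 has made 76% of its change in bond order. The blind forecast that C9-C4 would be the more advanced and the longer of the two does not hold: O7-C1 leads on both measures. The two breaking bonds have made 61% of their change in bond order on average. The path has a single stage, with a synchronicity of 0.77 at the transition state. The blind forecast that the transition state would be central does not hold: the saddle point is late.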